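`C[C:7]1(C)[CH:3]=[C:5](c2ccco2)[CH:4]=[CH:6][S:1]1`

Two methyl groups sit on C7, the saturated ring carbon bonded to S1, and a furan ring sits on C5. The ring holds six atoms: S1, C7, C3, C5, C4 and C6. The step as drawn is `C[C:7]1(C)[CH:3]=[C:5](c2ccco2)[CH:4]=[CH:6][S:1]1>>C[C:7](C)=[CH:3]/[C:5](c1ccco1)=[CH:4]\[CH:6]=[S:1]`.

The step drawn here, read from left to right, is a six-electron ring opening of a 2H-thiopyran, in which the bond from sulfur to the saturated ring carbon breaks, to an open-chain thiocarbonyl compound with a cis middle double bond.

S1-C7 breaks. S1-C6, C7-C3 and C5-C4 each rise to a double bond, while C3-C5 and C4-C6 each drop to a single bond. On the right of the arrow, the furan ring is still on C5, and the two methyl groups stand on the end of a carbon-carbon double bond.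

From the structures one would expect a concerted opening. The forecaster reasoned that the two methyl groups made S1-C7 a long and weak bond, and that this should ease the barrier. The same methyl groups should also soften the cost of opening. The furan ring should stabilise the transition state by extending the conjugated chain. The forecaster argued that a carbon-sulfur double bond was a poor pi bond set against the sigma bond it replaced. The open thiocarbonyl compound would then be less stable than the ring, so the opening should run uphill. The conjugation along the open chain should win back some of that loss.

How high is the climb? Unless something else is named, an energy here is an electronic energy at ωB97M-V/def2-TZVP on geometries from B3LYP-D3(BJ)/def2-SVP in the gas phase and a barrier is counted from the reactant at its lowest located minimum. The calculation gives a barrier of 29.6 kcal/mol in electronic energy above the reactant at its lowest located minimum at ωB97M-V/def2-TZVP//B3LYP-D3(BJ)/def2-SVP in the gas phase. The blind forecast of 28.0 kcal/mol for the barrier in electronic energy above the reactant at its lowest located minimum at ωB97M-V/def2-TZVP//B3LYP-D3(BJ)/def2-SVP in the gas phase turned out 1.6 kcal/mol too low, which counts as a hit.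

The count has a second possible starting point. The path itself begins in a minimum of its own, and from there the climb comes out as a barrier of 28.5 kcal/mol in electronic energy above the minimum at the reactant end of the path at ωB97M-V/def2-TZVP//B3LYP-D3(BJ)/def2-SVP in the gas phase.

Now the choice of method. One set of structures, the saddle point and the minima on both sides as optimised at B3LYP-D3(BJ)/def2-SVP, gives a barrier in electronic energy above the reactant at its lowest located minimum in the gas phase of 20.7 kcal/mol at B3LYP-D3(BJ)/def2-SVP, 19.6 kcal/mol at B3LYP/6-31G(d), 26.8 kcal/mol at M06-2X/6-31G(d), 27.4 kcal/mol at ωB97X-D/def2-SVP and 29.6 kcal/mol at ωB97M-V/def2-TZVP. Set against the level that produced the geometries, from B3LYP-D3(BJ)/def2-SVP to B3LYP/6-31G(d)//B3LYP-D3(BJ)/def2-SVP the barrier, counted from the reactant at its lowest located minimum, falls by 1.1 kcal/mol; both barriers are in electronic energy in the gas phase. Next, from B3LYP-D3(BJ)/def2-SVP to M06-2X/6-31G(d)//B3LYP-D3(BJ)/def2-SVP the barrier, counted from the reactant at its lowest located minimum, rises by 6.1 kcal/mol; both barriers are in electronic energy in the gas phase. Last of the three, from B3LYP-D3(BJ)/def2-SVP to ωB97X-D/def2-SVP//B3LYP-D3(BJ)/def2-SVP the barrier, counted from the reactant at its lowest located minimum, rises by 6.7 kcal/mol; both barriers are in electronic energy in the gas phase.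

The solvent models come at the end of this survey. The barrier, counted from the reactant at its lowest located minimum, moves by 0.5 kcal/mol on the way from the gas phase into a conductor-like polarizable continuum model of acetonitrile, at B3LYP-D3(BJ)/def2-SVP, in electronic energy: the two values count as about the same, and the barrier, counted from the reactant at its lowest located minimum, moves by 0.4 kcal/mol on the way from the gas phase into the SMD (solvation model based on density) continuum model of acetonitrile, at B3LYP-D3(BJ)/def2-SVP, in electronic energy: the two values count as about the same. The barrier, counted from the reactant at its lowest located minimum, moves by 0.2 kcal/mol on the way from the gas phase into a conductor-like polarizable continuum model of toluene, at B3LYP-D3(BJ)/def2-SVP, in electronic energy: the two values count as about the same, and the barrier, counted from the reactant at its lowest located minimum, moves by 0.3 kcal/mol on the way from the gas phase into the SMD (solvation model based on density) continuum model of toluene, at B3LYP-D3(BJ)/def2-SVP, in electronic energy: the two values count as about the same.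

Where does the step lead? The path ends with a reaction energy of 20.7 kcal/mol in electronic energy between the minima at the two ends of the path at ωB97M-V/def2-TZVP//B3LYP-D3(BJ)/def2-SVP in the gas phase. The geometry's own level has a reaction energy of 14.2 kcal/mol in electronic energy between the minima at the two ends of the path at B3LYP-D3(BJ)/def2-SVP in the gas phase. The opening carries a reaction energy of 16.7 kcal/mol in electronic energy between the reactant and the product, each at its lowest located minimum at ωB97M-V/def2-TZVP//B3LYP-D3(BJ)/def2-SVP in the gas phase. The blind forecast of 11.0 kcal/mol for the reaction energy in electronic energy between the reactant and the product, each at its lowest located minimum at ωB97M-V/def2-TZVP//B3LYP-D3(BJ)/def2-SVP in the gas phase turned out 5.7 kcal/mol too low.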